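The reaction `C[S@:4](=O)[O:1][CH2:3][C:9](CC#N)=[CH2:5]>>C[S:4](=O)([CH2:5][C:9](CC#N)=[CH2:3])=[O:1]` asks for a new bond C5-S4 and the loss of C3-O1. As drawn, from left to right, this step is a [2,3] rearrangement of an allyl sulfinate to an allyl sulfone. The reactant `[CH2:5]=[C:9](CC#N)[CH2:3][O:1][S@:4](C)=O` has a sulfur, S4, drawn with a defined handedness; it bears a methyl group, one doubly bonded oxygen and the singly bonded oxygen O1. O1 links S4 to the methylene carbon C3. C3 stands on C9, and C9 carries a double bond to the methylene end C5, along with a methylene arm that ends in a cyano group. The reacting atoms S4, O1, C3, C9 and C5 form a ring of five atoms at the saddle point. In the product `[CH2:3]=[C:9](CC#N)[CH2:5][S:4](C)(=O)=[O:1]`, C5 is a methylene carbon bonded to S4 and to C9, and C5-C9 drops to a single bond. C9-C3 rises to a double bond, which makes C3 the new methylene end. O1-S4 rises to a double bond, so S4 now bears two doubly bonded oxygens and has lost its handedness. Counted from the reactant at its lowest located minimum: electronic energies, gas phase, geometries from B3LYP-D3(BJ)/def2-SVP throughout. Between B3LYP-D3(BJ)/def2-SVP and ωB97M-V/def2-TZVP this step's barrier moves by -0.2 kcal/mol: from 38.5 kcal/mol to 38.3 kcal/mol. In its class 98 steps are computed alike, median move +0.7 kcal/mol; between -0.7 kcal/mol and +1.6 kcal/mol fall eight of ten moves: this step lies inside that span. The steps scatter around the class's median move, +0.7 kcal/mol, by more than its size, so mind the allowance first; for a next step computed alike, put the ωB97M-V/def2-TZVP barrier at the B3LYP-D3(BJ)/def2-SVP barrier plus the class's median, allowance 1.4 kcal/mol: among the steps counted the allowance covered eight of ten or more. With nothing added this step's barrier at B3LYP-D3(BJ)/def2-SVP lies 0.2 kcal/mol from the one at ωB97M-V/def2-TZVP; the class's median brings it to 39.2 kcal/mol, which is 0.9 kcal/mol off: within the allowance; here the barrier at B3LYP-D3(BJ)/def2-SVP taken as it is lies nearer than the sum. The 98 steps counted include this step.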